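Which bonds are broken and which change their order when `O=[C:7]1[CH2:8][C@@H:2](Cl)[CH2:6]1>>O=[C:7]=[CH2:8].Cl[CH:2]=[CH2:6]` is read from left to right, and what margin belongs on the barrier of a further step of this class?

C8-C2 and C6-C7 break, C8-C7 rises to a double bond, C2-C6 rises to a double bond, and no bond forms between atoms that start apart. The step drawn here, read from left to right, is a [2+2] cycloreversion of a cyclobutanone to a ketene and an alkene. The reactant `O=[C:7]1[CH2:8][CH:2](Cl)[CH2:6]1` is a four-membered ring of C7, C8, C2 and C6. C7 is the carbonyl carbon, C8 and C6 are the methylene groups bonded to it, and C2, bonded to both of them, bears the chlorine and one hydrogen. The ketene `[CH2:8]=[C:7]=O` takes C7 with its oxygen, and C8 as its methylene end. The alkene `[CH2:6]=[CH:2]Cl`, chloroethene, takes C2 with its chlorine and hydrogen, and C6 as its methylene end.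

A solvent model enters by single points alone, on the geometries optimised in the gas phase; the zero of every barrier is the reactant at its lowest located minimum; all barriers rest on electronic energies from B3LYP-D3(BJ)/def2-SVP. This step has a barrier of 49.5 kcal/mol in a conductor-like polarizable continuum model of acetonitrile and one of 51.1 kcal/mol in the SMD (solvation model based on density) continuum model of acetonitrile; the shift with the change of model is +1.6 kcal/mol. Across the 53 steps counted in this class, the same change of model shifts the barrier by +1.1 kcal/mol in the median, and by +0.8 kcal/mol to +1.4 kcal/mol in eight of ten; this step, itself counted, lies above that span. With a further step of the class in view, to get the barrier in the SMD model of acetonitrile, add 1.1 kcal/mol to the one in the conductor-like model of acetonitrile, the margin being 0.3 kcal/mol, the span's greatest distance from the median; what the margin covers is the shift's spread among the counted steps, not a model's error. With this step's own numbers the rule reads 49.5 kcal/mol plus 1.1 kcal/mol, or 50.6 kcal/mol, beside 51.1 kcal/mol computed in the SMD model of acetonitrile, and that leaves 0.5 kcal/mol, outside the margin; the barrier in the conductor-like model of acetonitrile, left as it is, lies 1.6 kcal/mol from the value computed in the SMD model of acetonitrile.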